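`C/[CH:9]=[N+:3](\[C:5]#N)[CH2-:7]`

Two bonds have to change hands in this step: C7-C5 forms and N3-C5 breaks. Drawn out, the reaction is `C/[CH:9]=[N+:3](\[C:5]#N)[CH2-:7]>>C/[CH:9]=[N:3]/[CH2:7][C:5]#N`. In the starting material `[CH2-:7]/[N+:3]([C:5]#N)=[CH:9]/C` the cyano group hangs on the positively charged N3 through its carbon C5, and next to that nitrogen stands the methylene carbon C7 with its formal negative charge. On the other side N3 is doubly bonded to C9, which carries a methyl group. In the product `C/[CH:9]=[N:3]/[CH2:7][C:5]#N` the cyano group is on C7, both formal charges are gone, and N3 holds just two neighbours, C9 and C7. The cyano group simply shifts from one atom to the atom beside it.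

The saddle point and the minima on both sides of it were optimised at B3LYP-D3(BJ)/def2-SVP in the gas phase. The other levels are single points on those same structures. Any barrier quoted for such a shift is a barrier at some named level. What does each of these levels say about the height of this one? And what does the dispersion term contribute to it?

A word on bookkeeping comes in at this point: unless something else is named, an energy here is an electronic energy at B3LYP-D3(BJ)/def2-SVP in the gas phase, and a barrier is counted from the minimum at the reactant end of the path. At the level of the geometries themselves, the migration of the cyano group faces a 24.5 kcal/mol barrier in electronic energy above the minimum at the reactant end of the path at B3LYP-D3(BJ)/def2-SVP in the gas phase. With the dispersion term left out, the same structures show a 24.1 kcal/mol barrier in electronic energy above the minimum at the reactant end of the path at B3LYP/def2-SVP//B3LYP-D3(BJ)/def2-SVP in the gas phase. Next in line, with another functional and another basis set, comes a 24.5 kcal/mol barrier in electronic energy above the minimum at the reactant end of the path at M06-2X/def2-TZVP//B3LYP-D3(BJ)/def2-SVP in the gas phase. The last level of the set returns a 24.5 kcal/mol barrier in electronic energy above the minimum at the reactant end of the path at ωB97M-V/def2-TZVP//B3LYP-D3(BJ)/def2-SVP in the gas phase.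

What does the step give back once the cyano group has arrived on C7? For the geometry's own level the answer is a reaction energy in electronic energy between the minima at the two ends of the path at B3LYP-D3(BJ)/def2-SVP in the gas phase that comes to -53.2 kcal/mol. The calculation finds, for the variant free of the dispersion term, a reaction energy in electronic energy between the minima at the two ends of the path at B3LYP/def2-SVP//B3LYP-D3(BJ)/def2-SVP in the gas phase that comes to -53.8 kcal/mol. The two remaining levels are taken in the same order as above. One has a reaction energy in electronic energy between the minima at the two ends of the path at M06-2X/def2-TZVP//B3LYP-D3(BJ)/def2-SVP in the gas phase that comes to -58.8 kcal/mol. The other has a reaction energy in electronic energy between the minima at the two ends of the path at ωB97M-V/def2-TZVP//B3LYP-D3(BJ)/def2-SVP in the gas phase that comes to -61.7 kcal/mol.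

Now the shifts in the barrier, each set against the level of the geometries. As for dispersion, at B3LYP-D3(BJ)/def2-SVP, in electronic energy, the D3(BJ) dispersion term moves the barrier, counted from the minimum at the reactant end of the path, by 0.4 kcal/mol, which counts as about the same. Then, going from B3LYP-D3(BJ)/def2-SVP to M06-2X/def2-TZVP//B3LYP-D3(BJ)/def2-SVP, in electronic energy in the gas phase, moves the barrier, counted from the minimum at the reactant end of the path, by 0.0 kcal/mol, which counts as about the same. Finally, going from B3LYP-D3(BJ)/def2-SVP to ωB97M-V/def2-TZVP//B3LYP-D3(BJ)/def2-SVP, in electronic energy in the gas phase, moves the barrier, counted from the minimum at the reactant end of the path, by 0.0 kcal/mol, which counts as about the same.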